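What sits on the reacting atoms? In `FC(F)[C:4](/[CH:1]=[CH:5]/CCC[CH:7]=[CH2:2])=[CH2:8]>>FC(F)[C:4]1=[CH:1][C@H:5]2CCC[C@H:7]2[CH2:2][CH2:8]1` the difluoromethyl group stands on C4, which also carries the methylene end C8 and is joined to C1. C5 carries a chain of three methylene groups, and that chain ends at C7, whose alkene partner is the terminal carbon C2.

Which bonds change? Two bonds form, C5-C7 and C8-C2. C1-C4 rises to a double bond, while C5-C1, C4-C8 and C7-C2 each drop to a single bond. At the saddle point the ring fusion is cis. The step drawn here, read from left to right, is an intramolecular Diels-Alder reaction.

What barrier would the structures alone suggest? The forecaster reasoned that the alkene of C7 and C2 had no activating group. The forecaster judged the difluoromethyl group too remote from the forming bonds to push the reaction. It reasoned that the chain would hold the alkene near the diene, and that bringing C8 over to C2 would cost some energy. The forecaster expected a barrier close to that of a reaction with no electronic push.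

And how much energy should the step release? The forecaster reasoned that turning two pi bonds into two sigma bonds would release a great deal. It expected the new five-membered ring and the cis fusion to give some of that back.

How high is the saddle point? The setting, unless another is named: electronic energy, ωB97M-V/def2-TZVP//B3LYP-D3(BJ)/def2-SVP, the gas phase, with a barrier measured from the reactant at its lowest located minimum. For this step the calculation arrives at a barrier that comes to 25.4 kcal/mol in electronic energy above the reactant at its lowest located minimum at ωB97M-V/def2-TZVP//B3LYP-D3(BJ)/def2-SVP in the gas phase. The blind forecast of 26.0 kcal/mol for the barrier in electronic energy above the reactant at its lowest located minimum at ωB97M-V/def2-TZVP//B3LYP-D3(BJ)/def2-SVP in the gas phase was 0.6 kcal/mol too high, which counts as a hit.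

Does that number depend on the kind of energy? Zero-point energy comes first, with a barrier that comes to 26.2 kcal/mol in electronic energy with zero-point energy above the reactant at its lowest located minimum at ωB97M-V/def2-TZVP//B3LYP-D3(BJ)/def2-SVP in the gas phase.

The enthalpy of activation is the enthalpy of the saddle point minus that of the reactant. Enthalpy gives a barrier that comes to 24.8 kcal/mol in enthalpy above the reactant at its lowest located minimum at ωB97M-V/def2-TZVP//B3LYP-D3(BJ)/def2-SVP in the gas phase.

Free energy brings a barrier that comes to 29.3 kcal/mol in free energy (harmonic, 1 atm) above the reactant at its lowest located minimum at ωB97M-V/def2-TZVP//B3LYP-D3(BJ)/def2-SVP in the gas phase. With the low modes treated after Grimme, the calculation has a barrier that comes to 28.3 kcal/mol in free energy (low modes after Grimme, 1 atm) above the reactant at its lowest located minimum at ωB97M-V/def2-TZVP//B3LYP-D3(BJ)/def2-SVP in the gas phase. The other standard state appears in a barrier that comes to 29.3 kcal/mol in free energy (harmonic, 1 M) above the reactant at its lowest located minimum at ωB97M-V/def2-TZVP//B3LYP-D3(BJ)/def2-SVP in the gas phase.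

Does the barrier depend on the level of theory? Keeping the structures of the saddle point and of the minima on both sides as B3LYP-D3(BJ)/def2-SVP gave them, the barrier in electronic energy above the reactant at its lowest located minimum in the gas phase is 19.9 kcal/mol at B3LYP-D3(BJ)/def2-SVP, 23.6 kcal/mol at M06-2X/6-311+G(d,p), 24.8 kcal/mol at M06-2X/def2-TZVP, 26.2 kcal/mol at ωB97X-D/def2-TZVP and 25.4 kcal/mol at ωB97M-V/def2-TZVP.

Where does the step lead? The path has a -44.0 kcal/mol reaction energy in electronic energy between the minima at the two ends of the path at ωB97M-V/def2-TZVP//B3LYP-D3(BJ)/def2-SVP in the gas phase. The step shows a -41.0 kcal/mol reaction energy in electronic energy between the reactant and the product, each at its lowest located minimum at ωB97M-V/def2-TZVP//B3LYP-D3(BJ)/def2-SVP in the gas phase. The blind forecast of -38.0 kcal/mol for the reaction energy in electronic energy between the reactant and the product, each at its lowest located minimum at ωB97M-V/def2-TZVP//B3LYP-D3(BJ)/def2-SVP in the gas phase was 3.0 kcal/mol too high.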